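Question: how high is the barrier of the step `O=[C:1]=[CH:6]C(F)(F)F.CC(C)[C:9](C)=[C:4]=O>>CC(C)[C@:9]1(C)[C:1](=O)[C@@H:6](C(F)(F)F)[C:4]1=O`, and in which kind of energy and from which starting point is that height counted?

Two bonds form, C6-C4 and C1-C9. C6-C1 drops to a single bond, and C9-C4 drops to a single bond. C1 and C6 stand in `O=C=CC(F)(F)F`, and C4 and C9 stand in `CC(=C=O)C(C)C`. The drawn product carries a four-membered ring. As drawn, from left to right, this step is a [2+2] cycloaddition of two ketenes to a cyclobutane-1,3-dione.

How many numbers can this one saddle point carry? Which kind of energy does each name, and from where does each start?

The level is ωB97M-V/def2-TZVP//B3LYP-D3(BJ)/def2-SVP in the gas phase and the energies are given in electronic energy, unless something else is named; a barrier is counted from the separated molecules. On that convention the calculation gives the step a 30.2 kcal/mol barrier in electronic energy above the separated molecules at ωB97M-V/def2-TZVP//B3LYP-D3(BJ)/def2-SVP in the gas phase.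

Vibrations of the nuclei enter next. The step then carries a 31.2 kcal/mol barrier in electronic energy with zero-point energy above the separated molecules at ωB97M-V/def2-TZVP//B3LYP-D3(BJ)/def2-SVP in the gas phase.

The enthalpy of activation is the enthalpy difference between the transition state and the starting point of the count, with the vibrational and thermal terms of both included at a given temperature. For this step the figure is a 30.6 kcal/mol barrier in enthalpy above the separated molecules at ωB97M-V/def2-TZVP//B3LYP-D3(BJ)/def2-SVP in the gas phase.

The free energy is the next setting. Here the step shows a 43.9 kcal/mol barrier in free energy (harmonic, 1 atm) above the separated molecules at ωB97M-V/def2-TZVP//B3LYP-D3(BJ)/def2-SVP in the gas phase.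

The treatment of low modes comes after it. That treatment brings a 45.0 kcal/mol barrier in free energy (low modes after Grimme, 1 atm) above the separated molecules at ωB97M-V/def2-TZVP//B3LYP-D3(BJ)/def2-SVP in the gas phase.

The standard state remains. The step now shows a 42.0 kcal/mol barrier in free energy (harmonic, 1 M) above the separated molecules at ωB97M-V/def2-TZVP//B3LYP-D3(BJ)/def2-SVP in the gas phase. Its counterpart is a 43.1 kcal/mol barrier in free energy (low modes after Grimme, 1 M) above the separated molecules at ωB97M-V/def2-TZVP//B3LYP-D3(BJ)/def2-SVP in the gas phase.

From where is the barrier counted? The two partners can meet before they react, and that meeting is a starting point of its own. This start gives the step a 34.2 kcal/mol barrier in electronic energy above the complex of the two partners at ωB97M-V/def2-TZVP//B3LYP-D3(BJ)/def2-SVP in the gas phase. On the same footing the step also has a 37.8 kcal/mol barrier in free energy (harmonic, 1 M) above the complex of the two partners at ωB97M-V/def2-TZVP//B3LYP-D3(BJ)/def2-SVP in the gas phase.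

How far apart do the two starting points lie? Counted from the complex of the two partners the barrier in electronic energy at B3LYP-D3(BJ)/def2-SVP in the gas phase is 6.6 kcal/mol higher than counted from the separated molecules. Keep basis-set superposition in mind: with a double-zeta basis, partners that sit close use each other's basis functions, so the complex and the saddle point both come out a few kcal/mol too low relative to the separated molecules.

Where does the step lead? At its close the step reaches the product `CC(C)[C@]1(C)C(=O)[C@@H](C(F)(F)F)C1=O`, with a -24.2 kcal/mol reaction energy in electronic energy between the minima at the two ends of the path at B3LYP-D3(BJ)/def2-SVP in the gas phase. Beside it stands a -25.0 kcal/mol reaction energy in electronic energy between the minima at the two ends of the path at ωB97M-V/def2-TZVP//B3LYP-D3(BJ)/def2-SVP in the gas phase.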